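`CC(=O)[C:5]1=[CH:1][C@@H:7]2CC[C@H:2]1[C:8]2=[O:9]`

A: Start with the acetyl group. It sits on C5, and C5 is double-bonded to C1, a ring carbon that bears one hydrogen. Next to C5 stands the bridgehead C2, and next to C1 stands the other bridgehead, C7.

B: What joins the two bridgeheads?

A: Two links besides the bridge through C5 and C1. One is a chain of two methylene carbons. The other is the single carbon C8, bonded to both C7 and C2 and carrying O9 as a ketone. The six-membered ring runs through C5, C1, C7, both methylene carbons and C2. Two five-membered rings also run through C8: one closes over C5 and C1, the other over the methylene chain.

B: And the step as drawn?

A: The step is `CC(=O)[C:5]1=[CH:1][C@@H:7]2CC[C@H:2]1[C:8]2=[O:9]>>CC(=O)[C:5]1=[CH:2]CC[CH:7]=[CH:1]1.[C-:8]#[O+:9]`.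

B: Read it from the left for me. Which atoms leave the bicycle?

A: C8 and O9 leave as carbon monoxide, and the six-membered ring stays behind with all its carbons. Two bonds break, C7-C8 and C2-C8, and none forms.

B: That leaves C7 and C2 each short of a bond. Where does the ring make that up?

A: C7-C1 rises to a double bond and C5-C2 rises to a double bond, while C1-C5 drops to a single bond. The ring ends as a diene, and its two double bonds are joined through C1-C5. In the departing fragment, C8-O9 rises to a triple bond.

B: Does any bond of the acetyl group change?

A: None does. The group stays on C5 on both sides of the arrow, and the methylene chain stays as it is. 

B: How high is the saddle point for this extrusion?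

A: Energies are electronic, at B3LYP-D3(BJ)/def2-SVP; the barrier is counted from the minimum at the reactant end of the path; each number in a solvent rests on single points at the gas-phase geometries and is set against the gas phase; 0.5 kcal/mol or less counts as about the same.

B: The calculation assigns the step a barrier of 32.7 kcal/mol in the gas phase.

A: In the conductor-like model acetonitrile raises the barrier by 1.9 kcal/mol and toluene raises it by 1.0 kcal/mol.

B: In SMD acetonitrile raises the barrier by 2.9 kcal/mol and toluene raises it by 2.1 kcal/mol.

A: Between the conductor-like model and SMD the barrier differs most for toluene: by 1.1 kcal/mol, SMD's being the higher.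

B: By charge is meant the IAO charge.

A: As drawn, the labelled atoms are the ring carbons C1, C2, C5 and C7, the carbonyl carbon C8 and its oxygen O9; at them C7-C8 and C2-C8 break, C7-C1 and C5-C2 rise to double bonds, C8-O9 rises to a triple bond, and C1-C5 drops to a single bond.

B: Signs aside, the labelled atoms bear 0.42 e less charge at the transition state than at the reactant end of the path. In every 100 steps computed alike whose labelled atoms bear over 0.10 e less charge, signs aside, at the transition state, acetonitrile in the conductor-like model lowers the barrier in 31, raises it in 33 and leaves it about the same in 36: this step belongs to the 33 with the higher barrier; in SMD acetonitrile raises this step's barrier.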